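How do I read this step from its structures alone?

Start with the groups at the reacting atoms in `C[C@:8]12[C@H](C(N)=O)C[C@H:4]([N:3]=[N:1]1)[N:5]=[N:2]2>>C[C:8]1=[N:1][N:3]=[CH:4]C[C@H]1C(N)=O.[N:5]#[N:2]`: C8 carries a methyl group and is joined to a ring carbon bearing a carboxamide group, while C4 carries one hydrogen and is joined to a ring methylene.

The step drawn here, read from left to right, is a retro-Diels-Alder loss of dinitrogen from the bicyclic adduct of an azine and an alkene.

On the left stands one molecule, `C[C@:8]12[N:2]=[N:5][C@H:4](C[C@H]1C(N)=O)[N:3]=[N:1]2`, with C8 and C4 as its bridgeheads. Three bridges of two atoms each link these bridgeheads: N1 and N3 form the first, N2 and N5 the second, and the methylene and the carboxamide-bearing carbon the third. Both nitrogen bridges are drawn with a nitrogen-nitrogen double bond. Each ring of this cage has six members.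

On the right stand two molecules. One is `C[C:8]1=[N:1][N:3]=[CH:4]C[C@H]1C(N)=O`, a ring of six atoms. Its ring runs from C8 through N1, N3 and C4 to the methylene and the carboxamide-bearing carbon. The other is dinitrogen, `[N:5]#[N:2]`, made of N2 and N5.

C8-N2 breaks, and N5-C4 breaks. The right side holds no bond between atoms that were unjoined on the left. C8-N1 rises to a double bond, and C4-N3 rises to a double bond. N3-N1 drops to a single bond. N2-N5, a double bond on the left, is a triple bond in dinitrogen.

A reaction energy is the difference between the separate, relaxed molecules of the two sides; all energies are electronic energies in the gas phase; both levels are run on one set of geometries, from B3LYP-D3(BJ)/def2-SVP. The reaction energy of this step is -38.3 kcal/mol at B3LYP/def2-SVP, -33.0 kcal/mol at B3LYP-D3(BJ)/def2-SVP: a shift of +5.3 kcal/mol. For this class (538 counted steps), shifts run from +4.8 kcal/mol to +5.9 kcal/mol in eight cases of ten, with a median of +5.4 kcal/mol; among those counted, this step lies inside that span. For a further step of this class, the reaction energy at B3LYP-D3(BJ)/def2-SVP is estimated as the one at B3LYP/def2-SVP plus 5.4 kcal/mol, give or take 0.6 kcal/mol, that span's farthest reach from its median; the margin tells how well the one level can stand in for the other in this class, not how accurate either is. For this step the rule yields -38.3 kcal/mol plus 5.4 kcal/mol, that is -32.9 kcal/mol, where B3LYP-D3(BJ)/def2-SVP gives -33.0 kcal/mol, 0.1 kcal/mol away, inside the margin.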